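Start with what sits on the reacting atoms, and read it off this drawing: `C[Si](C)(C)O[C:2]1=[CH:4][O:7][C:3]1(C)C>>C[Si](C)(C)O[C:2](=[C:3](C)C)[CH:4]=[O:7]`. As drawn, from left to right, this step is a four-electron ring opening of a 2H-oxete. What do you find at C2? A trimethylsilyloxy group, joined through its oxygen. And at C3? Two methyl groups and no hydrogen. C4 carries one hydrogen, and O7 carries nothing beyond its two ring neighbours, C4 and C3. You are looking at a four-membered ring of C2, C4, O7 and C3, with its double bond between C2 and C4. Which bond must go? O7-C3 breaks, and that is the one bond the drawing takes apart. What happens to the bonds that remain in the ring? O7-C4 rises to a double bond, C2-C3 rises to a double bond, and C4-C2 drops to a single bond. What do you have on the right, then? An open chain: an aldehyde with C4 as its carbonyl carbon and O7 as its carbonyl oxygen, and an alkene with C2 and C3 as its two ends. All barriers rest on electronic energies from B3LYP-D3(BJ)/def2-SVP; a barrier is counted from the reactant at its lowest located minimum; nothing was optimised in a solvent model: the gas-phase geometries are kept, and the energy in such a model is computed on them as they are. For this step the calculation gives a barrier of 26.6 kcal/mol in the gas phase and of 25.8 kcal/mol in a conductor-like polarizable continuum model of toluene: a change of -0.8 kcal/mol. Taking the 318 counted steps of the class together, the median shift of the barrier is -0.9 kcal/mol; eight of ten lie between -1.3 kcal/mol and -0.4 kcal/mol; this step is one of the counted; it lies within that span. Turning to a further step of this class, the class's rule gives that step's barrier in the conductor-like model of toluene as the one in the gas phase less 0.9 kcal/mol, the margin being 0.5 kcal/mol, the span's greatest distance from the median; such a margin leaves the continuum model's own error aside; the margin of this class is larger than half of its median shift (0.5 kcal/mol against 0.9 kcal/mol): in eight of ten counted steps the barrier shifts the same way, by -1.3 kcal/mol at one end and -0.4 kcal/mol at the other. For the step at hand, 26.6 kcal/mol less 0.9 kcal/mol gives 25.7 kcal/mol; the barrier computed in the conductor-like model of toluene is 25.8 kcal/mol, so that 0.1 kcal/mol lies between the two, inside the margin; with nothing taken off the gap would be 0.8 kcal/mol.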